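Let us begin with what the forecaster has on the board: the structures and the bonds that change, and not one number from the calculation. Here is the drawing: `c1(CC[C@@H]2[C@H:3]([C@@H:8](N(C(N2c2cccc(O)c2)=O)c2cc(O)ccc2)Cc2ccccc2)[O:1][C:7](C)=[O:9])ccccc1>>[OH:9][C:7](C)=[O:1].[C:8]1(Cc2ccccc2)=[CH:3][C@H](N(C(=O)N1c1cccc(c1)O)c1cc(ccc1)O)CCc1ccccc1`. The drawing shows a loss of acetic acid from an acetate.

We read the left side together. C7 carries a methyl group, the carbonyl oxygen O9 and the ester oxygen O1, and O1 is bonded to C3. C3 and C8 are neighbours in a six-membered ring that holds two nitrogens and a urea carbonyl. H8 is bonded to C8, which bears the benzyl group, and the phenethyl group stands on the other ring carbon next to C3. Both nitrogens carry a hydroxyphenyl group. On the right, O9 bears the former H8 in acetic acid, and C3 and C8 share a double bond. So O9-H8 forms, O1-C3 breaks and C8-H8 breaks. C7-O9 becomes single, C7-O1 becomes double, and C3-C8 gains double-bond character.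

How high should this step be? The forecaster reasoned that a secondary centre at C3 should help. It thought the nitrogen-bearing carbons on both sides of C3 would disfavour cationic character there. The forecaster assumed that conjugation in the product would give some relief. It judged that these opposing effects would roughly cancel. The forecaster reasoned that the gas phase would offer no stabilisation of charge separation. It concluded that the cyclic transition state would be tight, and that entropy would give only a small reduction in free energy. For the geometry, the forecaster expected O1-C3 to be strongly stretched. It expected C8-H8 to be moderately stretched, with H8 near the middle of its transfer and slightly closer to carbon.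

We now turn to the calculation. The source of both geometries and energies is OrbMol v2, a neural network potential. The potential approximates ωB97M-V/def2-TZVPD. A small network taught on like steps at the potential's target DFT level adjusted the electronic energies and left the geometries unchanged. Gas-phase free energy (1 atm, 298 K, Grimme's treatment of low modes) is meant, counted from the path's first minimum.

For the height of this step we write down a 40.2 kcal/mol barrier. The blind guess of 43.0 kcal/mol for the barrier was 2.8 kcal/mol too high. The energy balance of the step is a -3.0 kcal/mol reaction energy, from the first minimum to the last, with the products still together as one complex. The barrier belongs to one starting conformer.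

Now for the bonds themselves. GFN2-xTB provided the Wiberg bond orders. We write up an O9-H8 bond order of 0.36 at the saddle point, an O1-C3 bond order of 0.29 and a C8-H8 bond order of 0.44. Around C7 we note a C7-O9 bond order of 1.40 and a C7-O1 bond order of 1.49, and the ring contributes a C3-C8 bond order of 1.34.

The lengths come next. For the new bond to H8, the optimised structures have O9-H8 of length 1.32 Å in the transition structure and O9-H8 at 0.98 Å at the path's end. Turning to the bond to the ester oxygen, we find an O1-C3 length of 1.45 Å at the start of the path and O1-C3 at 2.01 Å at the transition state. The guess of 2.15 Å for O1-C3 turned out 0.14 Å too long. On the hydrogen's side, the computed structures give C8-H8 at 1.09 Å at the reactant end and C8-H8 at 1.31 Å at the transition state. The forecast of 1.30 Å for C8-H8 ended up 0.01 Å too short. The thermal terms come from the potential without the correction.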